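Notes on one swap, hydrogen against vinyl. The hydrogen member as drawn: `[CH:8]#[N+:3][O-:1].C[C:2](c1ncco1)=[S:7]>>C[C@@:2]1(c2ncco2)[O:1][N:3]=[CH:8][S:7]1`. C8 carries the hydrogen and is triple-bonded to N3, which carries a formal plus, and N3 is joined to O1, which carries a formal minus. In the other partner, C2 bears a methyl group and an oxazole ring and is double-bonded to S7. The vinyl member is the same pair with a vinyl group in place of the hydrogen on C8: `C=C[C:8]#[N+:3][O-:1].C[C:2](c1ncco1)=[S:7]>>C=C[C:8]1=[N:3][O:1][C@@:2](C)(c2ncco2)[S:7]1`. Its inner carbon is bonded straight to C8, and the sulfur partner stays untouched.

Now the bonds. C8-S7 forms and O1-C2 forms, so the product is a five-membered ring of C2, O1, N3, C8 and S7. N3-C8 drops from a triple to a double bond, S7-C2 drops to a single bond, and C2 ends up with four single bonds: to the methyl group, the oxazole ring, O1 and S7. The varied group therefore sits on a reacting atom, one that gains a bond to sulfur.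

Open questions. What does vinyl on C8 do to the barrier? How do the two new bonds look at the transition state in each member, at C8 and at the other end of the ring? What charge sits on C8? And where does each step end?

The barrier needs a footing: the level is ωB97M-V/def2-TZVP//B3LYP-D3(BJ)/def2-SVP in the gas phase and the energies are given in electronic energy, unless something else is named; a barrier is counted from the separated molecules. In the calculation, going from the hydrogen member to the vinyl member lowers the barrier in electronic energy above the separated molecules at ωB97M-V/def2-TZVP//B3LYP-D3(BJ)/def2-SVP in the gas phase by 1.3 kcal/mol, from 5.9 kcal/mol to 4.6 kcal/mol.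

On to the saddle points, with one convention to fix: charges are IAO charges and bond orders are Wiberg bond orders in the IAO basis, at B3LYP-D3(BJ)/def2-SVP. As for position along the path, the transition state is early in both members.

Start with C8-S7, the new bond on the carbon that carries the group. The optimised structures have C8-S7 at 2.37 Å and O1-C2 at 2.50 Å at the transition state of the hydrogen member, and C8-S7 at 2.39 Å and O1-C2 at 2.44 Å at the transition state of the vinyl member. Across the reacting atoms, the two members are about the same in the C8-S7 distance, the charge on O1, the charge on S7 and the charge on C2, all at the transition state.

Next comes the other new bond, between the oxygen and the thiocarbonyl carbon: O1-C2 at the transition state of the hydrogen member, 2.50 Å, is longer than that bond at the transition state of the vinyl member, 2.44 Å.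

Now the atom that carries the group itself: the charge on C8 at the transition state of the hydrogen member, -0.14 e, is more negative than that at the transition state of the vinyl member, 0.05 e.

Then the end of the step, with both five-membered rings closed: the reaction energy in electronic energy between the separate, relaxed molecules of the two sides at ωB97M-V/def2-TZVP//B3LYP-D3(BJ)/def2-SVP in the gas phase for the hydrogen member, -43.5 kcal/mol, is higher than that for the vinyl member, -44.9 kcal/mol.

The barrier pair also exists for the geometry calculation, and there the barrier in electronic energy above the separated molecules at B3LYP-D3(BJ)/def2-SVP in the gas phase for the vinyl member, 0.1 kcal/mol, is lower than that for the hydrogen member, 1.5 kcal/mol.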